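`CC[N:9]=[N+:6]=[N-:3].C1COC(C[C:8]#[CH:5])O1>>CC[n:9]1[n:6][n:3][cH:5][c:8]1CC1OCCO1`

`CC[N:9]=[N+:6]=[N-:3].CC(=O)OCC[C:8]#[CH:5]>>CC[n:9]1[n:6][n:3][cH:5][c:8]1CCOC(C)=O`

The pair shown is made of two reactions of a single class: from left to right as drawn, a 1,3-dipolar cycloaddition of an azide to an alkyne each time.

One group is swapped between these two drawings: the methylene on the alkyne carries a 1,3-dioxolan-2-yl group in the 1,3-dioxolan-2-yl member and an acetoxymethyl group in the acetoxymethyl member. Reading each reaction as I would any scheme, I find two separate molecules on the left-hand side. One is ethyl azide, with its ethyl group on N9 and the nitrogen chain running N9, N6, N3. The other is a terminal alkyne, with C5 as the end carbon that bears hydrogen and C8 as the inner carbon. The right-hand side holds one molecule, a triazole whose five ring atoms are N9, N6, N3, C5 and C8. For both members, the new bonds are N9-C8 and N3-C5, and they close that ring. The triple bond C8-C5 is gone, and C8 and C5 remain joined as neighbours in the ring. The open azide chain is gone as well, with N6-N3 now a ring bond. On the left-hand side, the swapped group stands one methylene away from C8, on the alkyne. On the right-hand side, that same methylene ties it to C8 of the ring.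

Structures are not part of the comparison: reactants and products are those of B3LYP-D3(BJ)/def2-SVP, and so are the harmonic frequencies; a reaction energy is, for both members, the difference between the separate, relaxed molecules of the two sides, left-hand side subtracted from right-hand side; lower means further towards the negative; at 1.0 kcal/mol or less apart, two reaction energies are too close to call; the four reaction energies are computed at B3LYP-D3(BJ)/def2-SVP for the gas phase; each free energy is that of ideal gases at 1 atm and 298.15 K; where two molecules become one, the free motion of two is traded for vibration in one, and the entropy so lost puts the reaction energy in free energy above the electronic one.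

The 1,3-dioxolan-2-yl member has a reaction energy of -79.2 kcal/mol in electronic energy, the acetoxymethyl member one of -77.3 kcal/mol: the 1,3-dioxolan-2-yl member is lower in reaction energy by 1.9 kcal/mol.

In free energy the 1,3-dioxolan-2-yl member shows a reaction energy of -59.7 kcal/mol, the acetoxymethyl member one of -58.1 kcal/mol: the 1,3-dioxolan-2-yl member is lower in reaction energy by 1.6 kcal/mol.

Subtracting the 1,3-dioxolan-2-yl member's reaction energy from the acetoxymethyl member's gives the energy of a formal exchange: the acetoxymethyl member's reaction forwards, the 1,3-dioxolan-2-yl member's backwards.

The 1,3-dioxolan-2-yl member's reaction energy shifts by +19.5 kcal/mol between electronic energy and free energy; the acetoxymethyl member's shifts by +19.2 kcal/mol; the difference between the two changes by 0.3 kcal/mol, from +1.9 kcal/mol to +1.6 kcal/mol.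

Within the class (420 counted pairs from 327 reactions), the median sizes are 18.2 kcal/mol for the shift of a reaction energy and 0.4 kcal/mol for the change of a difference; in eight pairs out of ten the change stays at 0.8 kcal/mol or less; a lower member can be named in electronic energy in 264 pairs: in free energy the same member is lower in 225, the other in none, and the call is too close in 39; that count includes this pair.

Given a further pair from this class, the difference in free energy can be put equal to the one in electronic energy, a rule that is off by 0.8 kcal/mol or less eight times out of ten; the ranking is kept in 225 of 264 ranked pairs; the 0.4 kcal/mol of a difference compares with 18.2 kcal/mol for a reaction energy on its own: at least double; agreement between the two settings is counted; the accuracy of the harmonic treatment is a separate matter.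

Held against that rule, this pair's difference changes by 0.3 kcal/mol, within the rule's 0.8 kcal/mol; in electronic energy as in free energy, the lower reaction energy belongs to the 1,3-dioxolan-2-yl member.

How often such an estimate holds was counted on some computed cases of the class; for further cases it may hold less often.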